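`C=CC[N+:5](=[CH2:2])[O-:8].CC(=O)[C:1]#[CH:6]`

The bonds to be made, C2-C6 and O8-C1, join the labelled atoms of the two molecules in `C=CC[N+:5](=[CH2:2])[O-:8].CC(=O)[C:1]#[CH:6]>>C=CC[N:5]1[CH2:2][CH:6]=[C:1](C(C)=O)[O:8]1`. As drawn, from left to right, this step is a 1,3-dipolar cycloaddition of a nitrone to an alkyne.

No bond is drawn as broken outright: every pair of atoms bonded in the reactants is still bonded in the product, and what changes besides the two new bonds is bond order. The nitrone has its reacting atoms in a chain of three: C2, N5 and O8. C2 is a methylene end with two hydrogens, doubly bonded to N5. N5 carries the formal positive charge and an allyl group, whose carbon-carbon double bond stands outside the reacting atoms. O8 is singly bonded to N5 and carries the formal negative charge. The alkyne has a terminal carbon, C6, with one hydrogen, triply bonded to C1. C1 bears an acetyl group and no hydrogen. C2 meets C6 and O8 meets C1, which places the oxygen on the carbon with the acetyl group and the methylene on the terminal carbon. In the same step, C2-N5 drops to a single bond and C6-C1 drops to a double bond. At the saddle point the reacting atoms form a ring of five atoms.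

The product holds a ring of five atoms, closed by the new bonds C2-C6 and O8-C1, and it carries no formal charge. N5 now bears the allyl group, C2 and O8, while C1 bears O8, the acetyl group and a double bond to C6, which keeps its hydrogen.

Barriers from the complex of the two partners, in electronic energy, in the gas phase, on geometries optimised at B3LYP-D3(BJ)/def2-SVP. The barriers here count from the complex to which the two molecules first bind: at B3LYP-D3(BJ)/def2-SVP it lies 10.3 kcal/mol below them, and from them the barrier would read -0.4 kcal/mol, a negative number. The depth of the complex is no sharp number here: in a double-zeta basis close partners borrow each other's basis functions, and that lowers both the complex and the transition state by a few kcal/mol against the separated molecules.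

At B3LYP-D3(BJ)/def2-SVP this step's barrier is 9.9 kcal/mol, at B3LYP-D3(BJ)/def2-TZVP 12.0 kcal/mol: a move by +2.1 kcal/mol. Its class, 230 steps computed alike, has a median of +2.1 kcal/mol for that change, with eight of ten from +1.3 kcal/mol to +2.6 kcal/mol: this step lies inside that span. A next step of this class computed alike: its barrier at B3LYP-D3(BJ)/def2-SVP plus the class's median, give or take 0.8 kcal/mol, is what to expect at B3LYP-D3(BJ)/def2-TZVP: it held in eight of ten or more of these steps. For this step the sum is 12.0 kcal/mol and the barrier at B3LYP-D3(BJ)/def2-TZVP 12.0 kcal/mol: 0.0 kcal/mol apart, within the allowance; taken as it is, the barrier at B3LYP-D3(BJ)/def2-SVP misses that at B3LYP-D3(BJ)/def2-TZVP by 2.1 kcal/mol; this step is one of the 230 steps counted.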